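Start with the groups on the reacting atoms in this drawing: `CS[C:8]([O:3][CH2:5][C:6](C)=[CH2:7])=[S:9]>>CS[C:8](=[O:3])[S:9][CH2:7][C:6](C)=[CH2:5]`. The step drawn here, read from left to right, is a [3,3] rearrangement of an O-allylic thiono compound to the S-allylic thiolo compound, drawn as one step. What sits on C8? A methylthio group, plus O3 by a single bond and S9 by a double bond. And on O3? The methylene carbon C5, joined to C6, which bears a methyl group and is double-bonded to the methylene end C7. What does the product look like? The allylic chain hangs on S9 through C7, C5 is the methylene end on C6, and C8 bears a double bond to O3. Which bonds change? S9-C7 forms and O3-C5 breaks. C8-O3 rises to a double bond and S9-C8 drops to a single bond. Along the carbon chain, C5-C6 rises to a double bond and C6-C7 drops to a single bond. Barriers are told in electronic energy, at B3LYP-D3(BJ)/def2-SVP; the structures are the gas-phase ones throughout, and a solvent model is laid on them in single-point calculations; a barrier is counted from the reactant at its lowest located minimum. The transition state computed for this step is a boat. This step's barrier is 26.4 kcal/mol in the gas phase and 25.5 kcal/mol in a conductor-like polarizable continuum model of toluene; the shift with the change of medium is -0.9 kcal/mol. Among the steps counted for the class, 367 in all, this change of medium moves the barrier by -0.9 kcal/mol in the median; -1.3 kcal/mol to -0.3 kcal/mol covers eight of ten steps; this step, itself counted, lies within that span. If a further step of this class is in question, the estimate of the barrier in the conductor-like model of toluene is the value in the gas phase less 0.9 kcal/mol, in most cases within 0.6 kcal/mol (so far does the span reach from its median); that margin is on the change of medium alone; more than half of the median shift is margin here (0.6 kcal/mol of 0.9 kcal/mol): the direction carries to a further step, the size much less so. Put to this step, the rule gives 26.4 kcal/mol less 0.9 kcal/mol, or 25.5 kcal/mol: to the tenth the barrier computed in the conductor-like model of toluene; the barrier in the gas phase, left as it is, lies 0.9 kcal/mol from the value computed in the conductor-like model of toluene.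

How often such an estimate holds was counted on some computed cases of the class; for further cases it may hold less often.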